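In `C=CC[N+:2](=[CH2:7])[O-:3].N#C/[CH:8]=[CH:9]\C#N>>C=CC[N:2]1[CH2:7][C@@H:8](C#N)[C@@H:9](C#N)[O:3]1`, two bonds have to be made, C7-C8 and O3-C9. C7-N2 drops to a single bond, and C8-C9 drops to a single bond. On the left, N2 carries a formal positive charge and O3 a formal negative one; on the right both charges are gone. N2 keeps its allyl group, whose carbon-carbon double bond stands unchanged on both sides, and C8 and C9 each keep a cyano group. The new ring holds five atoms, N2, C7, C8, C9 and O3, with the oxygen still bonded to the nitrogen. As drawn, from left to right, this step is a 1,3-dipolar cycloaddition of a nitrone to an alkene.

The saddle point of this step and the minima on both sides were optimised at B3LYP-D3(BJ)/def2-SVP. At that saddle point the reacting atoms form a ring of five atoms, and the transition state is exo, with the cyano group as reference group. Every other level in this discussion is a single point on these optimised structures. Two questions are open. How high does the saddle point stand at each level? And how far does each of those values lie from the value at the level of the geometry?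

Unless the sentence names something else, read every energy as electronic energy at B3LYP-D3(BJ)/def2-SVP in the gas phase and every barrier as measured from the separated molecules. For the saddle point the calculation gives a barrier that comes to 2.2 kcal/mol above the separated molecules, in electronic energy at B3LYP-D3(BJ)/def2-SVP in the gas phase. Next comes a barrier that comes to 9.7 kcal/mol above the separated molecules, in electronic energy at B3LYP/def2-SVP//B3LYP-D3(BJ)/def2-SVP in the gas phase. The second single-point level yields a barrier that comes to 7.0 kcal/mol above the separated molecules, in electronic energy at M06-2X/def2-TZVP//B3LYP-D3(BJ)/def2-SVP in the gas phase. The third single-point level shows a barrier that comes to 1.4 kcal/mol above the separated molecules, in electronic energy at B3LYP-D3(BJ)/6-31G(d)//B3LYP-D3(BJ)/def2-SVP in the gas phase and a barrier that comes to 12.2 kcal/mol above the complex of the two partners, in electronic energy at B3LYP-D3(BJ)/6-31G(d)//B3LYP-D3(BJ)/def2-SVP in the gas phase. One caution: in a basis of this size each partner borrows the other's basis functions once the two are close, which lowers the complex and the transition state by a few kcal/mol against the separated molecules (basis-set superposition).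

Does the energy of the step itself depend on the level as well? The step as drawn carries a -26.6 kcal/mol reaction energy between the separate, relaxed molecules of the two sides, in electronic energy at B3LYP-D3(BJ)/def2-SVP in the gas phase. Taking the single-point levels in the sequence used for the barriers, the first case is a -18.2 kcal/mol reaction energy between the separate, relaxed molecules of the two sides, in electronic energy at B3LYP/def2-SVP//B3LYP-D3(BJ)/def2-SVP in the gas phase. The second case is a -31.1 kcal/mol reaction energy between the separate, relaxed molecules of the two sides, in electronic energy at M06-2X/def2-TZVP//B3LYP-D3(BJ)/def2-SVP in the gas phase. The third is a -28.9 kcal/mol reaction energy between the separate, relaxed molecules of the two sides, in electronic energy at B3LYP-D3(BJ)/6-31G(d)//B3LYP-D3(BJ)/def2-SVP in the gas phase.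

Each barrier can now be set beside the one at the level of the geometry, in the same sequence. Set against B3LYP-D3(BJ)/def2-SVP, B3LYP/def2-SVP//B3LYP-D3(BJ)/def2-SVP raises the barrier, counted from the separated molecules, by 7.5 kcal/mol; both barriers are in electronic energy in the gas phase. For the second single-point level, set against B3LYP-D3(BJ)/def2-SVP, M06-2X/def2-TZVP//B3LYP-D3(BJ)/def2-SVP raises the barrier, counted from the separated molecules, by 4.8 kcal/mol; both barriers are in electronic energy in the gas phase. For the third, set against B3LYP-D3(BJ)/def2-SVP, B3LYP-D3(BJ)/6-31G(d)//B3LYP-D3(BJ)/def2-SVP moves the barrier, counted from the separated molecules, by 0.8 kcal/mol: the two values count as about the same; both barriers are in electronic energy in the gas phase.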